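`N#Cc1cccc([N:2]=[N+:6]=[N-:9])c1.C[C:5]1=[C:7](C)C(=O)OC1=O`

Look at the ring of five reacting atoms at the saddle point, N2, N6, N9, C7 and C5, and find them in the reaction as drawn: `N#Cc1cccc([N:2]=[N+:6]=[N-:9])c1.C[C:5]1=[C:7](C)C(=O)OC1=O>>C[C@@:5]12C(=O)OC(=O)[C@:7]1(C)[N:9]=[N:6][N:2]2c1cccc(C#N)c1`. Where do they come from? N2, N6 and N9 are the three azide nitrogens of `N#Cc1cccc([N:2]=[N+:6]=[N-:9])c1`, with N2 on the benzene ring that also carries the cyano group. C5 and C7 are the doubly bonded carbons of `C[C:5]1=[C:7](C)C(=O)OC1=O`, and each of them bears a methyl group. The step drawn here, read from left to right, is a 1,3-dipolar cycloaddition of an azide to an alkene. Which bonds must change? N2-C5 and N9-C7 form, C5-C7 drops to a single bond, and N2-N6 drops to a single bond.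

Where was this geometry found? The saddle point and the minima on both sides were optimised at B3LYP-D3(BJ)/def2-SVP, and every other level you meet is a single point on those geometries. Energies are given in electronic energy at B3LYP-D3(BJ)/def2-SVP in the gas phase and a barrier is counted from the separated molecules, unless something else is named. Two questions are open. How far does the barrier differ from level to level? And how high does it stand at each one?

Take the differences now. What happens if you swap the basis set alone? From B3LYP-D3(BJ)/def2-SVP to B3LYP-D3(BJ)/def2-TZVP//B3LYP-D3(BJ)/def2-SVP the barrier, counted from the separated molecules, rises by 5.0 kcal/mol; both barriers are in electronic energy in the gas phase. What if you swap functional and basis set at once? From B3LYP-D3(BJ)/def2-SVP to M06-2X/6-31G(d)//B3LYP-D3(BJ)/def2-SVP the barrier, counted from the separated molecules, rises by 3.7 kcal/mol; both barriers are in electronic energy in the gas phase. Now return to the original basis set and swap the functional alone. From B3LYP-D3(BJ)/def2-SVP to PBE0-D3(BJ)/def2-SVP//B3LYP-D3(BJ)/def2-SVP the barrier, counted from the separated molecules, moves by 0.1 kcal/mol: the two values count as about the same; both barriers are in electronic energy in the gas phase. Try another functional on that same basis set. From B3LYP-D3(BJ)/def2-SVP to ωB97X-D/def2-SVP//B3LYP-D3(BJ)/def2-SVP the barrier, counted from the separated molecules, rises by 4.0 kcal/mol; both barriers are in electronic energy in the gas phase. Keep that functional and swap the basis set as well. From B3LYP-D3(BJ)/def2-SVP to ωB97X-D/def2-TZVP//B3LYP-D3(BJ)/def2-SVP the barrier, counted from the separated molecules, rises by 9.4 kcal/mol; both barriers are in electronic energy in the gas phase.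

And the barriers themselves? In the calculation, one set of structures, the saddle point and the minima on both sides as optimised at B3LYP-D3(BJ)/def2-SVP, gives a barrier in electronic energy above the separated molecules in the gas phase of 14.2 kcal/mol at B3LYP-D3(BJ)/def2-SVP, 19.2 kcal/mol at B3LYP-D3(BJ)/def2-TZVP, 17.9 kcal/mol at M06-2X/6-31G(d), 14.1 kcal/mol at PBE0-D3(BJ)/def2-SVP, 18.2 kcal/mol at ωB97X-D/def2-SVP and 23.6 kcal/mol at ωB97X-D/def2-TZVP.

Now the reaction energies, in the same order of levels. What do you get at the level of the geometry? The calculation arrives at a -17.4 kcal/mol reaction energy at B3LYP-D3(BJ)/def2-SVP in the gas phase, in electronic energy, between the separate, relaxed molecules of the two sides. Next comes a -9.1 kcal/mol reaction energy at B3LYP-D3(BJ)/def2-TZVP//B3LYP-D3(BJ)/def2-SVP in the gas phase, in electronic energy, between the separate, relaxed molecules of the two sides. After that you have a -23.5 kcal/mol reaction energy at M06-2X/6-31G(d)//B3LYP-D3(BJ)/def2-SVP in the gas phase, in electronic energy, between the separate, relaxed molecules of the two sides. Then you reach a -24.0 kcal/mol reaction energy at PBE0-D3(BJ)/def2-SVP//B3LYP-D3(BJ)/def2-SVP in the gas phase, in electronic energy, between the separate, relaxed molecules of the two sides. The next entry is a -24.2 kcal/mol reaction energy at ωB97X-D/def2-SVP//B3LYP-D3(BJ)/def2-SVP in the gas phase, in electronic energy, between the separate, relaxed molecules of the two sides. You finish with a -16.1 kcal/mol reaction energy at ωB97X-D/def2-TZVP//B3LYP-D3(BJ)/def2-SVP in the gas phase, in electronic energy, between the separate, relaxed molecules of the two sides.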